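`CC(=O)[CH:6]=[N+:3]=[N-:9].CCO[CH:4]=[C:2](C)C`

The ring of reacting atoms at the saddle point has five members, C6, N3, N9, C4 and C2, and the step that closes it is drawn as `CC(=O)[CH:6]=[N+:3]=[N-:9].CCO[CH:4]=[C:2](C)C>>CCO[C@@H:4]1[N:9]=[N:3][C@H:6](C(C)=O)[C:2]1(C)C`. As drawn, from left to right, this step is a 1,3-dipolar cycloaddition of a diazo compound to an alkene. Read off the drawing, C6-C2 and N9-C4 are the new bonds. C6-N3 drops to a single bond, and C2-C4 drops to a single bond too. At the saddle point the carbonyl group on C6 is s-trans.

Before any energy, a sceptic asks where the structures come from. The saddle point and the minima on both sides were optimised at B3LYP-D3(BJ)/def2-SVP, and each further level here is a single point on those geometries. Three questions are open. How high is the barrier? What separates the two sides in energy? How far do both numbers differ from level to level?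

Unless something else is named, an energy here is an electronic energy at B3LYP-D3(BJ)/def2-SVP in the gas phase and a barrier is counted from the separated molecules. What does the geometry's own level report? The calculation arrives at a barrier of 17.0 kcal/mol in electronic energy above the separated molecules at B3LYP-D3(BJ)/def2-SVP in the gas phase. Between the two sides stands a reaction energy that comes to -24.2 kcal/mol in electronic energy between the separate, relaxed molecules of the two sides at B3LYP-D3(BJ)/def2-SVP in the gas phase.

Can a single basis set be left unchallenged? The obvious test changes the basis set alone, and it returns a barrier of 21.3 kcal/mol in electronic energy above the separated molecules at B3LYP-D3(BJ)/def2-TZVP//B3LYP-D3(BJ)/def2-SVP in the gas phase. The two sides now stand at a reaction energy that comes to -17.6 kcal/mol in electronic energy between the separate, relaxed molecules of the two sides at B3LYP-D3(BJ)/def2-TZVP//B3LYP-D3(BJ)/def2-SVP in the gas phase. Set against B3LYP-D3(BJ)/def2-SVP, B3LYP-D3(BJ)/def2-TZVP//B3LYP-D3(BJ)/def2-SVP raises the barrier, counted from the separated molecules, by 4.3 kcal/mol; both barriers are in electronic energy in the gas phase.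

What, then, of a different functional on that basis set? The single point with M06-2X/def2-TZVP yields a barrier of 24.6 kcal/mol in electronic energy above the separated molecules at M06-2X/def2-TZVP//B3LYP-D3(BJ)/def2-SVP in the gas phase. For the two sides it has a reaction energy that comes to -25.9 kcal/mol in electronic energy between the separate, relaxed molecules of the two sides at M06-2X/def2-TZVP//B3LYP-D3(BJ)/def2-SVP in the gas phase. Set against B3LYP-D3(BJ)/def2-SVP, M06-2X/def2-TZVP//B3LYP-D3(BJ)/def2-SVP raises the barrier, counted from the separated molecules, by 7.6 kcal/mol; both barriers are in electronic energy in the gas phase.

A third functional on that basis set still has to be heard. Its single point comes out at a barrier of 22.4 kcal/mol in electronic energy above the separated molecules at ωB97M-V/def2-TZVP//B3LYP-D3(BJ)/def2-SVP in the gas phase. Its figure for the two sides is a reaction energy that comes to -31.1 kcal/mol in electronic energy between the separate, relaxed molecules of the two sides at ωB97M-V/def2-TZVP//B3LYP-D3(BJ)/def2-SVP in the gas phase. Set against B3LYP-D3(BJ)/def2-SVP, ωB97M-V/def2-TZVP//B3LYP-D3(BJ)/def2-SVP raises the barrier, counted from the separated molecules, by 5.4 kcal/mol; both barriers are in electronic energy in the gas phase.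

One level remains, and it differs from the others in functional and in basis set alike. What does it report on these structures? Its single point lands on a barrier of 21.6 kcal/mol in electronic energy above the separated molecules at ωB97X-D/6-311+G(d,p)//B3LYP-D3(BJ)/def2-SVP in the gas phase. The two sides are separated by a reaction energy that comes to -30.1 kcal/mol in electronic energy between the separate, relaxed molecules of the two sides at ωB97X-D/6-311+G(d,p)//B3LYP-D3(BJ)/def2-SVP in the gas phase. Set against B3LYP-D3(BJ)/def2-SVP, ωB97X-D/6-311+G(d,p)//B3LYP-D3(BJ)/def2-SVP raises the barrier, counted from the separated molecules, by 4.6 kcal/mol; both barriers are in electronic energy in the gas phase.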